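`COC(=O)C[C:2](CC(=O)OC)=[O+:4][O-:6].[OH2:9]`

At C2 of the carbonyl oxide `COC(=O)C[C:2](CC(=O)OC)=[O+:4][O-:6]` stand two identical arms, each a methylene group carrying a methyl ester, and this carbon is joined by a double bond to O4, which bears a positive formal charge and is bonded to O6, which bears a negative one. The partner on the left of the arrow is a single water molecule, `[OH2:9]`, with O9 as its oxygen and H9 as the hydrogen that takes part. The right side holds one molecule, `COC(=O)C[C:2](CC(=O)OC)([O:4][OH:6])[OH:9]`. As drawn, from left to right, this step is an addition of the O-H bond of a single water or alcohol molecule across a carbonyl oxide, computed in the gas phase. On the product side C2-O9 forms, attaching the water oxygen to the carbon of the carbonyl oxide. O6-H9 forms at the terminal oxygen, the one that carried the negative formal charge, and O9-H9 breaks, which passes H9 from one oxygen to the other. C2-O4 drops to a single bond. The two formal charges of the carbonyl oxide have no counterpart in the product, which is drawn neutral. C2 has three bonded neighbours in the reactant and four in the product, the new one being O9. In the product O9 is a hydroxy group on C2, and O4, O6 and H9 make up a hydroperoxy group on that same carbon. The class is one in which two molecules become one; energies, geometries and harmonic frequencies alike come from B3LYP-D3(BJ)/def2-SVP, gas phase; a reaction energy here is the product side's energy less the reactant side's, taken between the separate, relaxed molecules of the two sides. A correction of +5.3 kcal/mol leads from this step's reaction energy of -50.9 kcal/mol in electronic energy to -45.6 kcal/mol with zero-point energy. The correction is a change in zero-point energy, the energy that every vibration keeps even at absolute zero: two molecules end as one, so free motion has turned into further vibrations, and the product side holds more zero-point energy. Class aside, over 22,029 computed steps in which two molecules become one, none larger than 28 non-hydrogen atoms, the corrections centre on a median of +4.5 kcal/mol, with four in five between +3.4 kcal/mol and +5.6 kcal/mol; where no class is known, add 4.5 kcal/mol to the electronic reaction energy and keep a margin of 1.1 kcal/mol. That count is mostly of cycloadditions, though, and a whole class of any kind can lie outside its margin. +3.7 kcal/mol is the median correction of 95 counted steps of this one class; four in five of them lie from +2.9 kcal/mol to +4.9 kcal/mol; this step lies over that range. On a further step of the class the estimate of the reaction energy with zero-point energy is its electronic reaction energy plus 3.7 kcal/mol, give or take 1.2 kcal/mol (how far that range reaches from its median); it is the correction's spread that the margin measures: how accurate the reaction energy is at this level is another matter. Here the rule by the count of molecules yields -46.4 kcal/mol and the calculation -45.6 kcal/mol: a gap of 0.8 kcal/mol, inside that rule's margin of 1.1 kcal/mol. The class's rule on this step: -50.9 kcal/mol plus 3.7 kcal/mol gives -47.2 kcal/mol, 1.6 kcal/mol from the computed -45.6 kcal/mol, outside the class's margin of 1.2 kcal/mol; of the two the rule by the count of molecules lands nearer.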